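The bonds that have to be made and broken are read from the labelled reaction `CC(C)c1ccccc1[C:10]1=[CH:9][C:6](=[O:8])[C:7](=[O:1])[O:3]1>>CC(C)c1ccccc1[C:10]([CH:9]=[C:6]=[O:8])=[O:3].[C-:7]#[O+:1]`. The step drawn here, read from left to right, is a loss of carbon monoxide from a furan-2,3-dione to an alpha-oxoketene. Two bonds break, O3-C7 and C7-C6, and both end at C7. Every bond of the products joins atoms already bonded in `CC(C)c1ccccc1[C:10]1=[CH:9][C:6](=[O:8])[C:7](=[O:1])[O:3]1`. The reactant is a five-membered ring of O3, C7, C6, C9 and C10, in which the ring oxygen O3 is bonded to C7 and C10. C7 and C6 are neighbouring carbonyl carbons, C7 bearing O1 and C6 bearing O8, each by a double bond. C9 carries one hydrogen and is joined to C10 by a double bond. C10 carries the aryl substituent, a benzene ring with an isopropyl group on the ring carbon ortho to the point of attachment. The product side holds two molecules. One is carbon monoxide, `[C-:7]#[O+:1]`, made up of C7 and O1 alone: C7-O1 is drawn as a triple bond, with a formal negative charge on C7 and a formal positive charge on O1. The other is the alpha-oxoketene `CC(C)c1ccccc1[C:10](=[O:3])[CH:9]=[C:6]=[O:8]`, an open chain that holds all the remaining atoms. In this chain O3-C10 rises to a double bond, and O3 is a ketone oxygen on C10. C9-C10 drops to a single bond. C6-C9 rises to a double bond. C6 then has two neighbours, C9 and O8, with a double bond to each. A reaction energy is the difference between the separate, relaxed molecules of the two sides; electronic energies in the gas phase are used throughout; the two levels differ in how the energy is computed, not in the structures: the geometries are those of B3LYP-D3(BJ)/def2-SVP. From B3LYP-D3(BJ)/def2-SVP to B3LYP-D3(BJ)/def2-TZVP this step's reaction energy goes from 21.4 kcal/mol to 14.7 kcal/mol, a shift of -6.7 kcal/mol. In this class, with 350 steps counted, the shift has its median at -6.6 kcal/mol; -7.7 kcal/mol to -6.1 kcal/mol holds eight of ten; among those counted, this step lies inside that span. For a further step of this class, the class's rule gives that step's reaction energy at B3LYP-D3(BJ)/def2-TZVP as the one at B3LYP-D3(BJ)/def2-SVP less 6.6 kcal/mol, with a margin of 1.1 kcal/mol, that span's farthest reach from its median; that margin is on the change of level alone. Worked on this step, 21.4 kcal/mol less 6.6 kcal/mol makes 14.8 kcal/mol; at B3LYP-D3(BJ)/def2-TZVP the calculation gives 14.7 kcal/mol, 0.1 kcal/mol away, inside the margin.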